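Question: in the reaction `CO[CH:9]=[C:5]=O.COC(=O)OC[CH:8]=[O:7]>>COC(=O)OC[C@@H:8]1[C@@H:9](OC)[C:5](=O)[O:7]1`, which bonds change between the labelled atoms, and what does each reacting atom bear in the product?

The first reactant, `CO[CH:9]=[C:5]=O`, is methoxyketene. Its C9 bears a methoxy group and one hydrogen and is doubly bonded to C5, and C5 carries a doubly bonded oxygen as well, which makes it the middle carbon of a carbon, carbon, oxygen chain. The second reactant, `COC(=O)OC[CH:8]=[O:7]`, is an aldehyde. Its carbonyl carbon C8 bears one hydrogen and a methylene group, and O7 is its carbonyl oxygen. The methylene group is joined through an oxygen to a methyl carbonate group, which stays as drawn on both sides of the arrow. The methoxy group on C9 also stays as drawn.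

As drawn, from left to right, this step is a [2+2] cycloaddition of a ketene with a carbonyl compound to a beta-lactone.

The ketene meets the aldehyde at both ends of each reacting double bond. The C9-C8 bond forms between the methoxy-bearing carbon of the ketene and the carbonyl carbon of the aldehyde. The C5-O7 bond forms between the middle carbon of the ketene and the aldehyde oxygen. Two bonds form, and the drawn structures show none breaking outright. The C9-C5 bond drops to a single bond, and the C8-O7 bond drops to a single bond. The doubly bonded oxygen on C5 takes no part in these changes.

The product, `COC(=O)OC[C@H:8]1[O:7][C:5](=O)[C@@H:9]1OC`, holds a new four-membered ring with three carbons and one oxygen. Its members run from C8 through C9 and C5 to O7 and back to C8. In it, C8 bears one hydrogen and the methylene arm, C9 bears the methoxy group and one hydrogen, and C5 is a carbonyl carbon. C8 and C9 are drawn as stereocentres, each with a defined configuration.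

Both barriers count from the separated molecules, at B3LYP-D3(BJ)/def2-SVP, with geometries and harmonic frequencies of that level, as ideal gases at 298.15 K and 1 atm each; in this class two molecules meet at the saddle point. Added here are the changes in zero-point energy and thermal enthalpy and the entropy term, which is minus the temperature times the change in entropy. The barrier goes from 7.4 kcal/mol in electronic energy to 22.4 kcal/mol in free energy: by +15.0 kcal/mol. The entropy term alone comes to +13.7 kcal/mol: at the saddle point two molecules move as one unit, and free motion has turned into vibration. 380 reactions of the class are counted: their median correction is +14.2 kcal/mol, and four of five run from +13.6 kcal/mol to +15.1 kcal/mol; here it lies inside that range. For a further reaction of the class: its electronic barrier plus 14.2 kcal/mol, margin 0.9 kcal/mol: enough in at least four of five counted reactions. Here: 7.4 kcal/mol plus 14.2 kcal/mol makes 21.6 kcal/mol, against 22.4 kcal/mol computed: 0.8 kcal/mol apart, inside the margin.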